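A: Start with `CC[C:8](=O)[O:6]/[CH:9]=[N:7]/c1ccccc1F>>CC[C:8](=O)[N:7](c1ccccc1F)[CH:9]=[O:6]`. The acyl carbon C8 sits on O6, O6 sits on C9, and C9 carries a double bond to N7. The 2-fluorophenyl ring stands directly on N7.

B: And the other member?

A: The isobutyl member is `CC[C:8](=O)[O:6]/[CH:9]=[N:7]/CC(C)C`, with an isobutyl group on N7 in place of the ring.

B: The change then sits on an atom that gains a bond: N7-C8 forms and O6-C8 breaks. What would one expect from the structures alone?

A: The forecaster reasoned that an isobutyl group would raise the energy of the nitrogen lone pair and make N7 a stronger nucleophile toward C8. The forecaster expected the 2-fluorophenyl ring to pull that lone pair into conjugation, and the ortho fluorine should weaken N7 further. The forecaster concluded that the isobutyl member would have the lower barrier, and it guessed a size for the gap. Here the level is ωB97M-V/def2-TZVP//B3LYP-D3(BJ)/def2-SVP in the gas phase, energies are told in electronic energy and a barrier is measured from the reactant at its lowest located minimum, save where something else is named. The blind forecast that the isobutyl member would have the lower barrier does not hold: the barrier in electronic energy above the reactant at its lowest located minimum at ωB97M-V/def2-TZVP//B3LYP-D3(BJ)/def2-SVP in the gas phase for the isobutyl member, 24.7 kcal/mol, is higher than that for the 2-fluorophenyl member, 23.1 kcal/mol.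

B: How wide is the gap?

A: The barrier in electronic energy above the reactant at its lowest located minimum at ωB97M-V/def2-TZVP//B3LYP-D3(BJ)/def2-SVP in the gas phase of the 2-fluorophenyl member lies 1.6 kcal/mol below that of the isobutyl member. The blind forecast of 3.0 kcal/mol for the gap by which the isobutyl member would lie below the other, both barriers taken in electronic energy above the reactant at its lowest located minimum at ωB97M-V/def2-TZVP//B3LYP-D3(BJ)/def2-SVP in the gas phase, came out 4.6 kcal/mol too large.

B: Now the two transition states. What do the reacting atoms look like there?

A: The optimised structures show lengths of 1.93 Å for N7-C8 and 1.83 Å for O6-C8 at the transition state of the 2-fluorophenyl member, and lengths of 1.94 Å for N7-C8 and 1.79 Å for O6-C8 at the transition state of the isobutyl member.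

B: Take N7-C8, the bond on the changed atom.

A: Bond orders are Wiberg bond orders in the IAO basis, at B3LYP-D3(BJ)/def2-SVP. The two members are about the same in the N7-C8 distance, the mean share of their change in bond order that the two forming and breaking bonds have made and the synchronicity, all at the transition state. Along the path, the transition state is central in both members.

B: And O6-C8, the bond that breaks?

A: O6-C8 at the transition state of the isobutyl member, 1.79 Å, is shorter than that bond at the transition state of the 2-fluorophenyl member, 1.83 Å.

B: Where does the step end?

A: The reaction energy in electronic energy between the reactant and the product, each at its lowest located minimum at ωB97M-V/def2-TZVP//B3LYP-D3(BJ)/def2-SVP in the gas phase for the isobutyl member, -14.3 kcal/mol, is lower than that for the 2-fluorophenyl member, -13.0 kcal/mol.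

B: And the barriers at the level of the geometries?

A: The barrier in electronic energy above the reactant at its lowest located minimum at B3LYP-D3(BJ)/def2-SVP in the gas phase for the 2-fluorophenyl member, 21.1 kcal/mol, is lower than that for the isobutyl member, 22.6 kcal/mol.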